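Seeing `C/[CH:9]=[CH:1]/N.C[CH:3](C)[CH:2]=O>>C[CH:9]([CH:2]=O)[CH:1](N)[CH:3](C)C`, the forecaster thought of one cyclic exchange, an insertion of the double bond into a carbon-carbon single bond of the aldehyde. Partner A is `C[CH:3](C)[CH:2]=O`, which bears C2 and C3, and partner B is `C/[CH:9]=[CH:1]/N`, which bears C1 and C9. Read off the drawing, C2 is the carbonyl carbon and C3 is the carbon next to it, carrying two methyl groups. C1 carries the amino group and C9 carries a methyl group, and the two are joined by the double bond. In the product C2 is bonded to C9 and C3 is bonded to C1, and C2 and C3 are no longer bonded. So C2-C9 forms, C3-C1 forms and C3-C2 breaks, while C1-C9 drops to a single bond.

The forecaster assumed that all of this would happen in one cyclic transition state. It reasoned that such an exchange would be geometrically awkward, because one bond would break while two new ones formed at opposite ends of the double bond. It expected the substituents to soften this somewhat. The forecaster reasoned that the amino group on C1 would push electron density to C9, and that C9 would then be a good nucleophile toward C2. It thought the oxygen on C2 would help by pulling electrons away. From this the forecaster expected C2-C9 to lead at the transition state, and it expected C3-C1 to lag at a considerably longer distance. The forecaster thought the two methyl groups on C3 would help as C3-C2 loosened. The forecaster judged that the awkward four-membered arrangement and the full cleavage of a carbon-carbon bond would still keep the barrier up. It concluded that the transition state should stand roughly midway overall.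

Turning to the calculation, the level is B3LYP-D3(BJ)/def2-SVP in the gas phase and the energies are given in electronic energy, unless something else is named; a barrier is counted from the separated molecules. The path runs in one stage, and the saddle point has a single imaginary frequency of 589i cm-1. The frontier orbitals come next. The calculation sets the HOMO of partner B at -5.3 eV against the LUMO of partner A at -0.7 eV. On the other side stand the HOMO of partner A at -7.0 eV and the LUMO of partner B at 1.3 eV. The gap from the HOMO of partner A to the LUMO of partner B, 8.2 eV, is larger than the gap from the HOMO of partner B to the LUMO of partner A, 4.6 eV.

Now the height of the climb. The calculation arrives at a barrier in electronic energy above the separated molecules at B3LYP-D3(BJ)/def2-SVP in the gas phase that comes to 49.4 kcal/mol. The blind forecast of 58.0 kcal/mol for the barrier in electronic energy above the separated molecules at B3LYP-D3(BJ)/def2-SVP in the gas phase was 8.6 kcal/mol too high.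

The next question is the geometry of the saddle point, starting with the bond from the carbonyl carbon to C9. The optimised structure has C2-C9 measuring 1.61 Å at the transition state. The forecast of 2.00 Å for C2-C9 was 0.39 Å too long. For comparison, the path finishes with C2-C9 measuring 1.51 Å at the product end of the path. The other new bond comes next. The structure shows C3-C1 measuring 2.54 Å at the transition state. The forecast of 2.40 Å for C3-C1 was 0.14 Å too short, which counts as a hit. Against that stands C3-C1 measuring 1.56 Å at the product end of the path. The remaining bond starts out as C3-C2 measuring 1.52 Å at the reactant end of the path and stands at C3-C2 measuring 2.01 Å at the transition state. The motion across the top deserves a look too. Of the stretching of the three forming and breaking bonds in the imaginary mode, C3-C2 makes up 71%.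

A second way to read the same structure goes through the electrons: the bond orders are of Wiberg's kind, in the IAO basis and the charges are IAO charges. The two new bonds show a bond order of 0.80 for C2-C9 at the transition state and a bond order of 0.18 for C3-C1. The remaining bond shows a bond order of 0.52 for C3-C2, and the alkene carbons show a bond order of 1.08 for C1-C9. Two atoms of the reacting ring carry charges worth comparing. The comparison sets C1 with a charge of -0.04 e at the reactant end of the path beside C1 with a charge of 0.10 e at the transition state. For the carbonyl carbon it sets C2 with a charge of 0.27 e at the reactant end of the path beside C2 with a charge of 0.20 e at the transition state.

How far has each bond come? C2-C9 stands at 81% of its change in bond order, and C3-C1 stands at 18% of its change in bond order. C3-C2 stands at 47% of its change in bond order. Along the path C2-C9 changes before C3-C1, and along the path C2-C9 changes before C3-C2. The structure as a whole has a synchronicity of 0.67 at the transition state. The three forming and breaking bonds have made 49% of their change in bond order on average at the transition state. The blind forecast that the transition state would be central holds: the transition state is central.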